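A carbonyl group, a methylene group and a carbon bearing an aryl ring sit at the reacting atoms of this step: `O=[C:4]1[CH2:5][C@@H:8](c2cccc(C(F)(F)F)c2)[O:7]1>>O=[C:4]=[O:7].FC(F)(F)c1cccc([CH:8]=[CH2:5])c1`.

The step drawn here, read from left to right, is a loss of carbon dioxide from a beta-lactone ([2+2] cycloreversion to an alkene).

What is the molecule on the left? It is `O=[C:4]1[CH2:5][C@@H:8](c2cccc(C(F)(F)F)c2)[O:7]1`, a single molecule built on a four-membered ring of three carbons and one oxygen. C4 is the carbonyl carbon of that ring, C5 the methylene carbon and O7 the ring oxygen. C8 bears the aryl ring, whose trifluoromethyl group stands meta to C8.

What stands on the right? Two molecules: carbon dioxide, `O=[C:4]=[O:7]`, and an alkene, `[CH2:5]=[CH:8]c1cccc(C(F)(F)F)c1`. The carbon dioxide holds C4, O7 and the carbonyl oxygen of the lactone. The alkene holds C5 and C8, with C5 as its terminal methylene end and the aryl ring on C8.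

Which bonds are gone? C5-C4 breaks and C8-O7 breaks. These two are opposite edges of the ring, and with both lost the ring is gone.

Which bonds are new? No pair of atoms that was unbonded on the left is bonded on the right. C5-C8 rises to a double bond in the alkene. O7-C4 rises to a double bond in the carbon dioxide.

What else changes at the reacting atoms? C8 is a stereocentre as drawn, its configuration given in the structure. On the right C8 is an alkene carbon, and the drawing carries no stereocentre.

Both reaction energies are differences between the separate, relaxed molecules of the two sides, product side less reactant side; throughout this class one molecule becomes two; the level is B3LYP-D3(BJ)/def2-SVP in the gas phase, for geometries and harmonic frequencies too; 298.15 K, every species an ideal gas at 1 atm.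

In electronic energy the reaction energy is -11.8 kcal/mol, in free energy -25.0 kcal/mol: this step's correction comes to -13.2 kcal/mol.

The entropy term alone comes to -11.4 kcal/mol: two molecules move and turn freely where one did, and what was vibration is now free motion; beside the entropy term stands -1.8 kcal/mol of zero-point energy and thermal enthalpy.

Leaving the class aside and counting all 8,144 computed steps in which one molecule becomes two, none larger than 24 non-hydrogen atoms, the corrections have their median at -15.1 kcal/mol; -17.1 kcal/mol to -13.3 kcal/mol holds four in five; without a class to go by, the estimate is the electronic reaction energy less 15.1 kcal/mol, give or take 2.0 kcal/mol. The margin is too narrow for some kinds of splitting, though, which take off about 18 kcal/mol.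

For the 172 steps counted in this class alone the correction has a median of -13.4 kcal/mol and spans -14.3 kcal/mol to -13.1 kcal/mol in four cases of five; this step lies inside that range.

For a further step of the class: take 13.4 kcal/mol off its electronic reaction energy to obtain the one in free energy; margin 0.9 kcal/mol (how far that range reaches from its median); the two margins come from how far the corrections scatter; the error of the level itself is in neither.

On this step, by the count of molecules alone, -11.8 kcal/mol less 15.1 kcal/mol gives -26.9 kcal/mol, 1.9 kcal/mol from the computed -25.0 kcal/mol: inside the count's margin of 2.0 kcal/mol.

With the class known, -11.8 kcal/mol less 13.4 kcal/mol comes to -25.2 kcal/mol, which leaves 0.2 kcal/mol to the computed -25.0 kcal/mol, inside the class's margin of 0.9 kcal/mol; of the two the class's rule lands nearer.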